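How high is the barrier of this step, and what does its transition state look like?

Let us begin with what the forecaster could see, and what it could not. It had the structures, the bonds that change, the level and the medium. It had no energy, no length and no bond order from the calculation. Here is the step it was given: `O=[C:7]1[CH:2]=[C:9](c2ccoc2)[C@H:4]1F>>O=[C:7]=[CH:2]/[C:9](c1ccoc1)=[CH:4]/F`.

Read the left side first. It holds a ring of four carbons. The ring members, in order, are C7, C2, C9 and C4. C7 carries the carbonyl oxygen, C2 a hydrogen, C9 a furan ring, and C4 a hydrogen and a fluorine. C2-C9 is drawn as the ring double bond.

The step drawn here, read from left to right, is an electrocyclic ring opening of a cyclobutenone to a vinylketene.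

Comparing the two sides, C7-C4 breaks and C2-C9 drops to a single bond. C9-C4 rises to a double bond, and C7-C2 rises to a double bond, which leaves C7 as the central carbon of the ketene.

Now the reasoning from those drawings. The forecaster reasoned that the whole cost of the step would lie in stretching C7-C4 while the groups on C4 turn. The forecaster argued that the fluorine would rotate outward, and that this motion should give a lower barrier than in the parent ring opening. The furan ring on C9 should not raise the barrier noticeably. The carbonyl group should make the ring bond weaker than in a plain cyclobutene. The forecaster concluded that these effects would fix one figure for the barrier. The forecaster pictured C7-C4 at the top stretched beyond a normal single bond yet short of separation, and it reasoned that rotation would already be under way. The transition state should lie midway along the path.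

Now to the calculation. Energies are given in free energy (low modes after Grimme, 1 M) at ωB97M-V/def2-TZVP//B3LYP-D3(BJ)/def2-SVP in the gas phase, unless something else is named, and a barrier is counted from the reactant at its lowest located minimum. For the climb to the top of the path, the calculation gives a barrier in free energy (low modes after Grimme, 1 M) above the reactant at its lowest located minimum at ωB97M-V/def2-TZVP//B3LYP-D3(BJ)/def2-SVP in the gas phase that comes to 24.6 kcal/mol. The blind forecast of 26.0 kcal/mol for the barrier in free energy (low modes after Grimme, 1 M) above the reactant at its lowest located minimum at ωB97M-V/def2-TZVP//B3LYP-D3(BJ)/def2-SVP in the gas phase lies 1.4 kcal/mol over the calculated value and counts as a hit.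

The ketene side of the step comes with a reaction energy in free energy (low modes after Grimme, 1 M) between the separate, relaxed molecules of the two sides at ωB97M-V/def2-TZVP//B3LYP-D3(BJ)/def2-SVP in the gas phase that comes to 1.3 kcal/mol.

The saddle point carries a single imaginary frequency of 526i cm-1, and the path runs in one stage.

Next comes the ring bond between the carbonyl carbon and the carbon bearing fluorine. The optimised structures have C7-C4 at 1.57 Å at the reactant end of the path, and then C7-C4 at 2.11 Å at the transition state. The forecast of 2.10 Å for C7-C4 is 0.01 Å shorter than the calculated value and counts as a hit.

Two further quantities come in now, and the charges are IAO charges and the bond orders are of Wiberg's kind, in the IAO basis, at B3LYP-D3(BJ)/def2-SVP. At one end of that bond the path has 0.35 e on C7 at the reactant end of the path, and then 0.38 e on C7 at the transition state. At the other end it has 0.12 e on C4 at the reactant end of the path, and then 0.05 e on C4 at the transition state.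

The saddle point shows C7-C4 with a bond order of 0.40, and C7-C4 has made 58% of its change in bond order. Around it stand C7-C2 with a bond order of 1.36, C9-C4 with a bond order of 1.29 and C2-C9 with a bond order of 1.32.

On the place of the saddle point along the path: the blind forecast that the transition state would be central holds: this is a central transition state.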